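Here is the step I have to think through: `C[N:2]([CH2:6]O)[CH2:4][NH2:9]>>O[CH2:6][NH2:9].C[N:2]=[CH2:4]`.

The forecaster thought of an amine walking from one methylene carbon to the other. I read the drawing for myself before going on. N2 carries a methyl group and two methylene carbons. C6 bears the hydroxyl group. C4 bears the amino nitrogen N9. On the right side of the arrow N9 sits on C6, next to the hydroxyl group. N2 and C4 stay with the methyl group and make up the imine. One molecule gives two. So C6-N9 forms. C6-N2 breaks. C4-N9 breaks. C4-N2 rises to a double bond. The methyl group stays on N2 and the hydroxyl group stays on C6. I trace the loop of changing bonds: N9 to C4, C4 to N2, N2 to C6, C6 back to N9. That is four atoms.

Now I follow the forecaster's reasoning. It reasoned that the exchange would be one concerted event in that loop. It pictured N9 leaving C4 as C6 let go of N2. The forecaster argued that the lone pair of N9 would have to attack C6 across the loop. The forecaster judged a four-atom cycle to be poorly overlapped. It expected the methyl and hydroxyl groups to help only mildly. It reasoned that neither group would remove the cost of the cycle. The barrier should be set by the four-centre exchange itself. The forecaster guessed a figure for it along those lines.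

Then came the shape of the saddle point. The forecaster reasoned that one carbon-nitrogen bond would be traded for another. A trade like that should give a balanced transition state. It expected C4-N9 to be stretched there. It expected C6-N9 to be of similar length but slightly longer since the incoming nitrogen would be less advanced than the leaving one. The forecaster concluded that the transition state would stand centrally on the path.

I commit to those guesses and turn to the calculation. I take one question at a time.

My opening question is the saddle point itself. The optimised structure has a single imaginary frequency of 437i cm-1. The path runs in one stage. Which bond carries that motion? C6-N9 makes up 92% of the stretching of the three forming and breaking bonds in the imaginary mode. C6-N2 makes up 7% of the stretching of the three forming and breaking bonds in the imaginary mode. C4-N9 makes up 1% of the stretching of the three forming and breaking bonds in the imaginary mode.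

How high is the climb? What follows is electronic energy at B3LYP-D3(BJ)/def2-SVP in the gas phase wherever nothing else is named, with each barrier counted from the minimum at the reactant end of the path. The calculation offers a barrier in electronic energy above the minimum at the reactant end of the path at M06-2X/def2-TZVP//B3LYP-D3(BJ)/def2-SVP in the gas phase that comes to 95.3 kcal/mol. It also offers a barrier in electronic energy above the minimum at the reactant end of the path at ωB97M-V/def2-TZVP//B3LYP-D3(BJ)/def2-SVP in the gas phase that comes to 93.7 kcal/mol. Third comes a barrier in electronic energy above the minimum at the reactant end of the path at B3LYP-D3(BJ)/def2-SVP in the gas phase that comes to 88.9 kcal/mol. The blind forecast of 43.0 kcal/mol for the barrier in electronic energy above the minimum at the reactant end of the path at B3LYP-D3(BJ)/def2-SVP in the gas phase came out 45.9 kcal/mol too low. The balance of the whole step is a reaction energy of 17.1 kcal/mol in electronic energy between the minima at the two ends of the path at B3LYP-D3(BJ)/def2-SVP in the gas phase.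

Now the geometry, bond by bond. I begin with the new bond. For scale, the finished bond has a C6-N9 distance of 1.44 Å at the product end of the path. The saddle point has a C6-N9 distance of 2.11 Å at the transition state. The forecast of 2.05 Å for C6-N9 came out 0.06 Å too short, which counts as a hit.

I move to the amine's old bond. It starts from a C4-N9 distance of 1.46 Å at the reactant end of the path. Then comes a C4-N9 distance of 1.47 Å at the transition state. The forecast of 1.97 Å for C4-N9 came out 0.50 Å too long.

One breaking bond remains. It starts from a C6-N2 distance of 1.46 Å at the reactant end of the path. Next comes a C6-N2 distance of 2.38 Å at the transition state.

Lengths alone leave me short of the shape, so I go to the electrons. The bond orders are of Wiberg's kind, in the IAO basis and the charges are IAO charges. The saddle point has C6-N9 with a bond order of 0.38 at the transition state and C6-N2 with a bond order of 0.35. Beside them stand C4-N9 with a bond order of 0.96 and C4-N2 with a bond order of 1.13. I check the two nitrogens as well. N2 has a charge of -0.26 e on N2 at the reactant end of the path, then a charge of -0.53 e on N2 at the transition state. N9 has a charge of -0.53 e on N9 at the reactant end of the path, then a charge of -0.40 e on N9 at the transition state.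

Now I place the saddle point on the path. C6-N9 has made 36% of its change in bond order. C6-N2 has made 64% of its change in bond order. C4-N9 has made 5% of its change in bond order. On average the three forming and breaking bonds stand at 35% of their change in bond order. The blind forecast that the transition state would be central does not hold: this is an early transition state.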